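I start with what sits on the reacting atoms in `COCC[CH2:8][c:1]1[n:2][o:4][c:7](=O)[o:6]1>>COCC[CH2:8][N:2]=[C:1]=[O:6].O=[C:7]=[O:4]`. The ring has five atoms: C1, N2, O4, C7 and O6. C1 carries the chain through C8, and that chain runs on for two more carbons to a methoxy group. N2 stands next to C1 and is bonded to O4. C7 lies between O4 and O6 and carries a doubly bonded outer oxygen. Now I commit to the changes. C8-N2 forms. C8-C1 breaks. N2-O4 breaks. C7-O6 breaks. So C7 leaves with O4 and its outer oxygen as `O=C=O`, and the rest of the molecule ends up as `COCCCN=C=O`.

As drawn, from left to right, this step is a loss of carbon dioxide from a dioxazolone to an isocyanate (the Lossen type).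

Before any number, I follow the forecaster. The forecaster reasoned that cleavage of N2-O4 would be the earliest and hardest event. It reasoned that loss of the ring and departure of carbon dioxide would assist that cleavage. The forecaster expected the primary chain to migrate adequately, without special stabilization. It thought the ether oxygen too far away to take part. For the energy of the whole step, the forecaster expected two very stable products. It reasoned that a ring with a weak nitrogen-oxygen bond would be destroyed. It concluded that the reaction energy should be strongly negative.

Now I need an energy. Energies are given in electronic energy at ωB97M-V/def2-TZVP//B3LYP-D3(BJ)/def2-SVP in the gas phase and a barrier is counted from the reactant at its lowest located minimum, unless something else is named. The calculation arrives at a barrier that comes to 41.5 kcal/mol above the reactant at its lowest located minimum, in electronic energy at ωB97M-V/def2-TZVP//B3LYP-D3(BJ)/def2-SVP in the gas phase. On the height of the climb, the blind forecast of 37.0 kcal/mol for the barrier in electronic energy above the reactant at its lowest located minimum at ωB97M-V/def2-TZVP//B3LYP-D3(BJ)/def2-SVP in the gas phase lies 4.5 kcal/mol under the calculated value.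

That is one number for this saddle point, and I go through the others in turn. Zero-point energy is the vibrational energy that a molecule keeps even at absolute zero. With that term I reach a barrier that comes to 38.1 kcal/mol above the reactant at its lowest located minimum, in electronic energy with zero-point energy at ωB97M-V/def2-TZVP//B3LYP-D3(BJ)/def2-SVP in the gas phase. Next in line stands a barrier that comes to 38.9 kcal/mol above the reactant at its lowest located minimum, in enthalpy at ωB97M-V/def2-TZVP//B3LYP-D3(BJ)/def2-SVP in the gas phase. Then I write down a barrier that comes to 36.6 kcal/mol above the reactant at its lowest located minimum, in free energy (harmonic, 1 atm) at ωB97M-V/def2-TZVP//B3LYP-D3(BJ)/def2-SVP in the gas phase. Changing the standard state brings a barrier that comes to 36.6 kcal/mol above the reactant at its lowest located minimum, in free energy (harmonic, 1 M) at ωB97M-V/def2-TZVP//B3LYP-D3(BJ)/def2-SVP in the gas phase. The low modes get their own treatment in a barrier that comes to 37.0 kcal/mol above the reactant at its lowest located minimum, in free energy (low modes after Grimme, 1 atm) at ωB97M-V/def2-TZVP//B3LYP-D3(BJ)/def2-SVP in the gas phase. The standard state once more gives a barrier that comes to 37.0 kcal/mol above the reactant at its lowest located minimum, in free energy (low modes after Grimme, 1 M) at ωB97M-V/def2-TZVP//B3LYP-D3(BJ)/def2-SVP in the gas phase.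

Now I hold the geometries fixed and vary the level. On the geometries optimised at B3LYP-D3(BJ)/def2-SVP, the saddle point's and those of the minima on both sides, the barrier in electronic energy above the reactant at its lowest located minimum in the gas phase comes to 38.7 kcal/mol at B3LYP-D3(BJ)/def2-SVP, 34.3 kcal/mol at B3LYP-D3(BJ)/def2-TZVP, 43.2 kcal/mol at M06-2X/6-311+G(d,p), 48.9 kcal/mol at M06-2X/6-31G(d) and 41.5 kcal/mol at ωB97M-V/def2-TZVP. I set each one against the level of the geometry. To begin, in electronic energy in the gas phase, the change from B3LYP-D3(BJ)/def2-SVP to B3LYP-D3(BJ)/def2-TZVP//B3LYP-D3(BJ)/def2-SVP lowers the barrier, counted from the reactant at its lowest located minimum, by 4.4 kcal/mol. Then, in electronic energy in the gas phase, the change from B3LYP-D3(BJ)/def2-SVP to M06-2X/6-311+G(d,p)//B3LYP-D3(BJ)/def2-SVP raises the barrier, counted from the reactant at its lowest located minimum, by 4.5 kcal/mol. And finally, in electronic energy in the gas phase, the change from B3LYP-D3(BJ)/def2-SVP to M06-2X/6-31G(d)//B3LYP-D3(BJ)/def2-SVP raises the barrier, counted from the reactant at its lowest located minimum, by 10.2 kcal/mol.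

Where does the step lead? The path ends with a -44.7 kcal/mol reaction energy between the minima at the two ends of the path, in electronic energy at B3LYP-D3(BJ)/def2-SVP in the gas phase. I note a -39.2 kcal/mol reaction energy between the minima at the two ends of the path, in electronic energy at ωB97M-V/def2-TZVP//B3LYP-D3(BJ)/def2-SVP in the gas phase. I close the count with a -36.6 kcal/mol reaction energy between the separate, relaxed molecules of the two sides, in electronic energy at ωB97M-V/def2-TZVP//B3LYP-D3(BJ)/def2-SVP in the gas phase. The blind forecast of -55.0 kcal/mol for the reaction energy in electronic energy between the separate, relaxed molecules of the two sides at ωB97M-V/def2-TZVP//B3LYP-D3(BJ)/def2-SVP in the gas phase lies 18.4 kcal/mol under the calculated value.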